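The forecaster had the drawn structures, the list of bonds that change, the level of theory, the medium and the question in front of it. No number from the calculation reached it, neither an energy nor a length nor a charge.

Start with the drawn molecule. In the reactant `COC(=O)O[C@@H:7](C)[C:8](=O)[N:3]=[N+:4]=[N-:6]`, the carbonyl carbon C8 carries a chain of three nitrogens, attached through N3 and running on to N4 and N6. C8 is also joined to C7, a stereocentre that bears a methyl group, a hydrogen and the oxygen of a methyl carbonate. The products are `COC(=O)O[C@@H:7](C)[N:3]=[C:8]=O` and dinitrogen. So C7-N3 forms, while C7-C8 and N3-N4 break, and N4 and N6 leave as one molecule. C8 ends as the centre of the isocyanate group, joined to N3 and to its own oxygen. C7 and N3 each stand in two of the three bonds named here.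

How high should the step be? The forecaster pictured C7 sliding from C8 onto N3 as N4 and N6 departed. The forecaster argued that C7 should be able to stabilise the partial positive charge expected on it during the shift, given its carbonate oxygen and its methyl group. The forecaster reasoned that this help should lower the barrier somewhat, compared with a simple primary migrating group. The forecaster assumed that the barrier would be set by the cost of loosening N3-N4 before C7-N3 gave much back.

What should the transition state look like? N3-N4 should be noticeably stretched there. C7-N3 should still be long. The forecaster expected bond formation to trail bond breaking. Overall the geometry should lie between reactant and product, and the forecaster concluded that the transition state would be central.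

Now to the energies. What follows is free energy (harmonic, 1 M) at ωB97M-V/def2-TZVP on geometries from B3LYP-D3(BJ)/def2-SVP in the gas phase wherever nothing else is named, with each barrier counted from the minimum at the reactant end of the path. Across the step lies a reaction energy of -64.7 kcal/mol in free energy (harmonic, 1 M) between the minima at the two ends of the path at ωB97M-V/def2-TZVP//B3LYP-D3(BJ)/def2-SVP in the gas phase. On the way there the calculation finds a barrier in free energy (harmonic, 1 M) above the minimum at the reactant end of the path at ωB97M-V/def2-TZVP//B3LYP-D3(BJ)/def2-SVP in the gas phase that comes to 25.5 kcal/mol. The blind forecast of 26.0 kcal/mol for the barrier in free energy (harmonic, 1 M) above the minimum at the reactant end of the path at ωB97M-V/def2-TZVP//B3LYP-D3(BJ)/def2-SVP in the gas phase came out 0.5 kcal/mol too high, which counts as a hit.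

Which distances belong to that saddle point? Begin with the nitrogen pair's link to the rest of the molecule. The optimised structures have N3-N4 at 1.24 Å at the reactant end of the path and N3-N4 at 1.78 Å at the transition state. The forecast of 1.60 Å for N3-N4 came out 0.18 Å too short.

The new bond to the migrating carbon is the next distance. Along the path stand C7-N3 at 1.43 Å at the product end of the path and C7-N3 at 2.20 Å at the transition state. The forecast of 2.05 Å for C7-N3 came out 0.15 Å too short, which counts as a hit.

The third distance belongs to the carbon-carbon bond that breaks. Here the computed geometries have C7-C8 at 1.53 Å at the reactant end of the path and C7-C8 at 1.63 Å at the transition state.

Lengths give way to electrons. Charges are IAO charges and bond orders are Wiberg bond orders in the IAO basis, at B3LYP-D3(BJ)/def2-SVP. The saddle point carries N3-N4 with a bond order of 0.49 at the transition state and C7-N3 with a bond order of 0.14. Beside them stand C7-C8 with a bond order of 0.73, C8-N3 with a bond order of 1.47 and N4-N6 with a bond order of 2.87. The bond order of C7-C8 at the transition state, 0.73, is larger than that of N3-N4, 0.49.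

The charges on the nitrogens come next. The calculation has 0.36 e on N4 at the reactant end of the path and 0.14 e on N4 at the transition state. Beside them stand -0.31 e on N3 at the reactant end of the path and -0.25 e on N3 at the transition state.

How far has each bond come? N3-N4 has covered 66% of the way to its product bond order, while C7-N3 has covered 13% of the way to its product bond order. C7-C8 has covered 22% of the way to its product bond order. On average the three forming and breaking bonds stand at 34% of their change in bond order.

What of the sequence along the path? The path runs in one stage, with a synchronicity of 0.53 at the transition state. Along the path C7-N3 lags behind N3-N4, and along the path C7-C8 lags behind N3-N4.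

Finally, the position of the saddle point on the path. The blind forecast that the transition state would be central does not hold: the saddle point is early.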